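`FC(F)(F)c1cccc([C:2]#[N+:9][N-:3][C:7](c2ccccc2)=[O:8])c1`

The bonds to make and break run between the labelled atoms C2, N9, N3, C7 and O8 of `FC(F)(F)c1cccc([C:2]#[N+:9][N-:3][C:7](c2ccccc2)=[O:8])c1>>FC(F)(F)c1cccc(-[c:2]2[o:8][c:7](-c3ccccc3)[n:3][n:9]2)c1`. As drawn, from left to right, this step is a ring closure of an N-acyl nitrile imine to a 1,3,4-oxadiazole. C2-O8 is the one new bond to make. No bond has to be broken outright, and three bonds change order as drawn. C2-N9 is a triple bond in the reactant and drops to a double bond in the product. C7-O8 drops to a single bond. N3-C7 rises to a double bond.

The reactant is an open chain with two formal charges. C2 is its carbon end and bears no hydrogen; its only substituent is a phenyl ring with a trifluoromethyl group at the meta position. C2 is triple-bonded to N9, which carries the formal plus charge. N9 is joined to N3, which carries the formal minus charge. N3 is joined to the carbonyl carbon C7, and C7 bears an unsubstituted phenyl ring and the carbonyl oxygen O8. The chain has C2 at one end and O8 at the other, so the new bond joins its two ends. Both phenyl rings are drawn the same on either side of the arrow, and no atom enters or leaves: the product is an isomer of the reactant.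

The product is a neutral five-membered ring of one oxygen, two nitrogens and two carbons. O8 now links C2 and C7, and the two nitrogens sit next to each other.

Counted from the reactant at its lowest located minimum: electronic energies, gas phase, geometries from B3LYP-D3(BJ)/def2-SVP throughout. The barrier of this step: 6.3 kcal/mol at B3LYP-D3(BJ)/def2-SVP; 4.9 kcal/mol at ωB97M-V/def2-TZVP; the move, -1.4 kcal/mol. That move has a median of -1.4 kcal/mol in its class (49 steps computed alike) and runs from -2.2 kcal/mol to -1.3 kcal/mol in eight of ten: this step lies inside that span. The barrier at B3LYP-D3(BJ)/def2-SVP with the class's median added came within 0.8 kcal/mol of the barrier at ωB97M-V/def2-TZVP in eight of ten or more of these steps: allow for as much on a next step of the class. On this step itself 6.3 kcal/mol with the median added gives 4.9 kcal/mol, 0.0 kcal/mol from the 4.9 kcal/mol at ωB97M-V/def2-TZVP: within that allowance; with nothing added the two barriers lie 1.4 kcal/mol apart; this step is one of the 49 steps counted.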